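The reaction as drawn is `CC[C:3]([CH:9]=[CH2:5])=[CH2:7].O=C[C:2](F)=[CH2:1]>>CC[C:3]1=[CH:9][CH2:5][CH2:1][C@@:2](F)(C=O)[CH2:7]1`. In the first molecule C3 carries an ethyl group and is bonded to the methylene end C7 and to C9, and C9 is bonded to the methylene end C5. In the second molecule C2 bears a fluorine and a formyl group, while C1 is a plain methylene end.

As drawn, from left to right, this step is a Diels-Alder reaction.

Which bonds must change? Two bonds form: C5-C1 and C7-C2. C3-C7, C5-C9 and C1-C2 each drop to a single bond, and C9-C3 rises to a double bond. The ring of the product, as drawn, has six atoms. The transition state on this path is endo.

How high should the climb be? The forecaster reasoned that the aldehyde group would lower the acceptor orbital of its alkene. It thought that the fluorine would sharpen the polarisation of that double bond, which is probably mistaken, as fluorine's lone-pair donation towards C1 opposes the pull of the aldehyde. The ethyl group was thought to raise the donor orbital of its molecule. On the forecaster's reasoning, these effects together should make the climb easier than for the unsubstituted pair.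

And how far down should the step end? The forecaster reasoned that turning two pi bonds into two sigma bonds would be strongly downhill. It expected the lost conjugation of the alkene with the aldehyde to trim that gain. The forecaster judged that the quaternary fluorinated centre would trim it as well. It thought that dispersion would add to the gain.

What does the calculation say of the climb? The setting, unless another is named: electronic energy, ωB97M-V/def2-TZVP//B3LYP-D3(BJ)/def2-SVP, the gas phase, with a barrier measured from the separated molecules.

In that setting the saddle point stands at a 16.5 kcal/mol barrier above the separated molecules, in electronic energy at ωB97M-V/def2-TZVP//B3LYP-D3(BJ)/def2-SVP in the gas phase. The blind forecast of 15.0 kcal/mol for the barrier in electronic energy above the separated molecules at ωB97M-V/def2-TZVP//B3LYP-D3(BJ)/def2-SVP in the gas phase was 1.5 kcal/mol too low, which counts as a hit.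

From where else can the count begin? The two partners also form a complex, and from that minimum the calculation has a 19.5 kcal/mol barrier above the complex of the two partners, in electronic energy at ωB97M-V/def2-TZVP//B3LYP-D3(BJ)/def2-SVP in the gas phase. Counted from the complex of the two partners the barrier in electronic energy at B3LYP-D3(BJ)/def2-SVP in the gas phase is 4.4 kcal/mol higher than counted from the separated molecules. Keep basis-set superposition in mind: with a double-zeta basis, partners that sit close use each other's basis functions, so the complex and the saddle point both come out a few kcal/mol too low relative to the separated molecules.

What do other levels make of the same geometries? With the saddle point and the minima on both sides kept as optimised at B3LYP-D3(BJ)/def2-SVP, the barrier in electronic energy above the separated molecules in the gas phase comes to 8.4 kcal/mol at B3LYP-D3(BJ)/def2-SVP, 16.3 kcal/mol at B3LYP/6-31G(d), 15.4 kcal/mol at M06-2X/def2-TZVP, 6.7 kcal/mol at PBE0-D3(BJ)/def2-SVP and 16.5 kcal/mol at ωB97M-V/def2-TZVP.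

Taken one at a time, with B3LYP-D3(BJ)/def2-SVP as the reference, B3LYP/6-31G(d)//B3LYP-D3(BJ)/def2-SVP gives a barrier, counted from the separated molecules, that is 7.9 kcal/mol higher, in electronic energy in the gas phase. In the same way, with B3LYP-D3(BJ)/def2-SVP as the reference, M06-2X/def2-TZVP//B3LYP-D3(BJ)/def2-SVP gives a barrier, counted from the separated molecules, that is 7.0 kcal/mol higher, in electronic energy in the gas phase. Finally, with B3LYP-D3(BJ)/def2-SVP as the reference, PBE0-D3(BJ)/def2-SVP//B3LYP-D3(BJ)/def2-SVP gives a barrier, counted from the separated molecules, that is 1.7 kcal/mol lower, in electronic energy in the gas phase.

Where does the step lead? The two sides differ by a reaction energy that comes to -50.3 kcal/mol between the separate, relaxed molecules of the two sides, in electronic energy at ωB97M-V/def2-TZVP//B3LYP-D3(BJ)/def2-SVP in the gas phase. The blind forecast of -40.0 kcal/mol for the reaction energy in electronic energy between the separate, relaxed molecules of the two sides at ωB97M-V/def2-TZVP//B3LYP-D3(BJ)/def2-SVP in the gas phase was 10.3 kcal/mol too high. The path itself has a reaction energy that comes to -43.3 kcal/mol between the minima at the two ends of the path, in electronic energy at ωB97M-V/def2-TZVP//B3LYP-D3(BJ)/def2-SVP in the gas phase. The optimisation level has a reaction energy that comes to -39.9 kcal/mol between the minima at the two ends of the path, in electronic energy at B3LYP-D3(BJ)/def2-SVP in the gas phase.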